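Read from the reacting atoms outward, the drawing is `CCC[C:8](COC/[CH:9]=[CH:6]/[CH:2]=[CH2:4])=[CH2:5]>>CCC[C@@:8]12COC[C@H:9]1[CH:6]=[CH:2][CH2:4][CH2:5]2`. C8 carries a propyl group, the methylene end C5 and a methylene bound to the ether oxygen. C9 holds a hydrogen and a second methylene bound to that same oxygen. It also opens the chain of C9, C6, C2 and C4, which ends in the methylene end C4.

Which bonds change? C4-C5 and C9-C8 are the new bonds, so two bonds form. C5-C8, C6-C9 and C4-C2 each drop to a single bond, and C2-C6 rises to a double bond. As drawn, from left to right, this step is an intramolecular Diels-Alder reaction. The product has a six-membered ring of carbons fused to a five-membered ring that holds the oxygen. The saddle point of the calculation has a trans ring fusion.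

How high is the barrier, and what does its value depend on? Energies are given in electronic energy at ωB97M-V/def2-TZVP//B3LYP-D3(BJ)/def2-SVP in the gas phase and a barrier is counted from the reactant at its lowest located minimum, unless something else is named. The calculation gives this step a 27.6 kcal/mol barrier above the reactant at its lowest located minimum, in electronic energy at ωB97M-V/def2-TZVP//B3LYP-D3(BJ)/def2-SVP in the gas phase.

Does zero-point energy move that value? The step then has a 28.4 kcal/mol barrier above the reactant at its lowest located minimum, in electronic energy with zero-point energy at ωB97M-V/def2-TZVP//B3LYP-D3(BJ)/def2-SVP in the gas phase. In the same comparison, going from electronic energy to electronic energy with zero-point energy at B3LYP-D3(BJ)/def2-SVP in the gas phase moves the barrier, counted from the reactant at its lowest located minimum, by 0.8 kcal/mol: the two values count as about the same.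

And enthalpy? The climb comes out as a 27.1 kcal/mol barrier above the reactant at its lowest located minimum, in enthalpy at ωB97M-V/def2-TZVP//B3LYP-D3(BJ)/def2-SVP in the gas phase.

What does free energy do? The harmonic treatment gives a 31.6 kcal/mol barrier above the reactant at its lowest located minimum, in free energy (harmonic, 1 atm) at ωB97M-V/def2-TZVP//B3LYP-D3(BJ)/def2-SVP in the gas phase. Going from electronic energy to free energy (harmonic, 1 atm) at B3LYP-D3(BJ)/def2-SVP in the gas phase raises the barrier, counted from the reactant at its lowest located minimum, by 4.0 kcal/mol.

What happens when the soft vibrations are handled differently? The treatment of low modes after Grimme gives each vibration an entropy between that of a harmonic oscillator and that of a free rotor, nearer the rotor the softer the vibration, while zero-point energy and enthalpy stay harmonic. Treated in this way, the step has a 30.4 kcal/mol barrier above the reactant at its lowest located minimum, in free energy (low modes after Grimme, 1 atm) at ωB97M-V/def2-TZVP//B3LYP-D3(BJ)/def2-SVP in the gas phase.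

Does the standard state touch these values? The harmonic treatment now gives a 31.6 kcal/mol barrier above the reactant at its lowest located minimum, in free energy (harmonic, 1 M) at ωB97M-V/def2-TZVP//B3LYP-D3(BJ)/def2-SVP in the gas phase. The treatment after Grimme gives a 30.4 kcal/mol barrier above the reactant at its lowest located minimum, in free energy (low modes after Grimme, 1 M) at ωB97M-V/def2-TZVP//B3LYP-D3(BJ)/def2-SVP in the gas phase.

From where is the barrier counted? The reactant is one molecule, so there is no pair of partners to count from. All the values so far share the zero named above. The minimum at the reactant end of the path is a starting point of its own. Taken from there, the step has a 23.2 kcal/mol barrier above the minimum at the reactant end of the path, in electronic energy at ωB97M-V/def2-TZVP//B3LYP-D3(BJ)/def2-SVP in the gas phase.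

Where does the step lead? The step shows a -36.4 kcal/mol reaction energy between the minima at the two ends of the path, in electronic energy at ωB97M-V/def2-TZVP//B3LYP-D3(BJ)/def2-SVP in the gas phase. The calculation also has a -32.3 kcal/mol reaction energy between the minima at the two ends of the path, in electronic energy at B3LYP-D3(BJ)/def2-SVP in the gas phase.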